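Bonds to make in `CC[C:5]#[N+:9][CH2-:4].C[Se][CH:3]=[CH2:8]>>CC[C:5]1=[N:9][CH2:4][C@H:3]([Se]C)[CH2:8]1`: C5-C8 and C4-C3. The step drawn here, read from left to right, is a 1,3-dipolar cycloaddition of a nitrile ylide to an alkene. In the nitrile ylide, C5 carries the ethyl group and a triple bond to N9; N9 holds the formal plus charge and is also bonded to C4, a methylene carbon with the formal minus charge. In the alkene, C3 bears a methylselenyl group and one hydrogen, and C8 is the terminal methylene. C8-C3 drops to a single bond. The product is a neutral five-membered ring built from C5, N9, C4, C3 and C8, with a carbon-nitrogen double bond between C5 and N9. C5 is now a ring imine carbon bearing the ethyl group, and C3 is a stereocentre bearing the methylselenyl group.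

Both barriers are electronic energies in the gas phase, counted from the separated molecules, on geometries from B3LYP-D3(BJ)/def2-SVP. From B3LYP/def2-SVP to B3LYP-D3(BJ)/def2-SVP this step's barrier goes from 8.4 kcal/mol to 2.3 kcal/mol: by -6.1 kcal/mol. For that change the class's median is -7.2 kcal/mol over 250 steps computed alike; eight of ten lie between -8.7 kcal/mol and -6.1 kcal/mol; this step lies at the upper edge of that span. For a next step computed alike, put the B3LYP-D3(BJ)/def2-SVP barrier at the B3LYP/def2-SVP barrier plus the class's median, allowance 1.5 kcal/mol: in the class itself that held for eight of ten or more of the steps. With nothing added this step's barriers at B3LYP/def2-SVP and at B3LYP-D3(BJ)/def2-SVP lie 6.1 kcal/mol apart; with the median added the sum reads 1.2 kcal/mol and misses by 1.1 kcal/mol: within the allowance. The 250 steps counted include this step.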